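In `COC(OC)[C:2]1=[CH:6][CH2:7]N(C)[CH2:9]1` the five-membered ring holds one nitrogen and four carbons. C2 carries the dimethoxymethyl group, with its two methoxy groups, and is doubly bonded to C6. C7 and C9 are the two ring methylene carbons; each stands directly beside the ring nitrogen, which bears a methyl group. The labelled step is `COC(OC)[C:2]1=[CH:6][CH2:7]N(C)[CH2:9]1>>COC(OC)[c:2]1[cH:6][cH:7]n(C)[cH:9]1.[H][H]`. On the right stand `COC(OC)[c:2]1[cH:6][cH:7]n(C)[cH:9]1`, with the dimethoxymethyl group still on C2 and the methyl group still on the nitrogen, and `[H][H]`. H7 leaves C7 and H9 leaves C9: H7-C7 and C9-H9 break, and H7-H9 forms. In the ring, C7-C6 and C2-C9 gain double-bond character, and C6-C2 drops to a single bond. The step drawn here, read from left to right, is a loss of dihydrogen from a five-membered ring (a 1,4-elimination across the ring).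

The saddle point and the minima on both sides were optimised at B3LYP-D3(BJ)/def2-SVP, and every other level is a single point on those geometries. How high is the barrier to this step, and what does each other level do to that number? How far apart do the two sides of the reaction lie? What follows is electronic energy at B3LYP-D3(BJ)/def2-SVP in the gas phase wherever nothing else is named, with each barrier counted from the reactant at its lowest located minimum.

The shifts come one functional after another, each counted from the geometry's own level. The first pair of single points shares one basis set. Going from B3LYP-D3(BJ)/def2-SVP to B3LYP/6-31G(d)//B3LYP-D3(BJ)/def2-SVP, in electronic energy in the gas phase, raises the barrier, counted from the reactant at its lowest located minimum, by 4.8 kcal/mol. The second member of that pair is next. Going from B3LYP-D3(BJ)/def2-SVP to B3LYP-D3(BJ)/6-31G(d)//B3LYP-D3(BJ)/def2-SVP, in electronic energy in the gas phase, raises the barrier, counted from the reactant at its lowest located minimum, by 2.9 kcal/mol. A different functional and a different basis set enter with the third single point. Going from B3LYP-D3(BJ)/def2-SVP to M06-2X/6-311+G(d,p)//B3LYP-D3(BJ)/def2-SVP, in electronic energy in the gas phase, raises the barrier, counted from the reactant at its lowest located minimum, by 3.0 kcal/mol. The fourth single point keeps that basis set and changes the functional. Going from B3LYP-D3(BJ)/def2-SVP to ωB97X-D/6-311+G(d,p)//B3LYP-D3(BJ)/def2-SVP, in electronic energy in the gas phase, raises the barrier, counted from the reactant at its lowest located minimum, by 3.6 kcal/mol. The last one keeps that functional and changes the basis set. Going from B3LYP-D3(BJ)/def2-SVP to ωB97X-D/def2-TZVP//B3LYP-D3(BJ)/def2-SVP, in electronic energy in the gas phase, raises the barrier, counted from the reactant at its lowest located minimum, by 3.4 kcal/mol.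

Now the barriers themselves, in the same order. With the saddle point and the minima on both sides kept as optimised at B3LYP-D3(BJ)/def2-SVP, the barrier in electronic energy above the reactant at its lowest located minimum in the gas phase comes to 44.7 kcal/mol at B3LYP-D3(BJ)/def2-SVP, 49.5 kcal/mol at B3LYP/6-31G(d), 47.6 kcal/mol at B3LYP-D3(BJ)/6-31G(d), 47.7 kcal/mol at M06-2X/6-311+G(d,p), 48.4 kcal/mol at ωB97X-D/6-311+G(d,p) and 48.1 kcal/mol at ωB97X-D/def2-TZVP.

There remain the two sides of the reaction, taken as separate molecules. The calculation gives a reaction energy of 3.4 kcal/mol in electronic energy between the separate, relaxed molecules of the two sides at B3LYP-D3(BJ)/def2-SVP in the gas phase. Next stand a reaction energy of 3.8 kcal/mol in electronic energy between the separate, relaxed molecules of the two sides at B3LYP/6-31G(d)//B3LYP-D3(BJ)/def2-SVP in the gas phase and a reaction energy of 5.6 kcal/mol in electronic energy between the separate, relaxed molecules of the two sides at B3LYP-D3(BJ)/6-31G(d)//B3LYP-D3(BJ)/def2-SVP in the gas phase. Then come a reaction energy of 4.1 kcal/mol in electronic energy between the separate, relaxed molecules of the two sides at M06-2X/6-311+G(d,p)//B3LYP-D3(BJ)/def2-SVP in the gas phase and a reaction energy of 6.4 kcal/mol in electronic energy between the separate, relaxed molecules of the two sides at ωB97X-D/6-311+G(d,p)//B3LYP-D3(BJ)/def2-SVP in the gas phase. The series closes with a reaction energy of 5.1 kcal/mol in electronic energy between the separate, relaxed molecules of the two sides at ωB97X-D/def2-TZVP//B3LYP-D3(BJ)/def2-SVP in the gas phase.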